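Take this step, class, and read it as drawn: `[c:1]1([O-:2])c(cnc(n1)-c1cc(N)ccc1OCCC)-c1n[nH]nn1.[CH3:3][Cl:8]>>n1nc(n[nH]1)-c1cnc(-c2cc(ccc2OCCC)N)n[c:1]1[O:2][CH3:3].[Cl-:8]`. What carries the negative charge? O2 does, and O2 sits on C1. What lies next to C1? One neighbour is a ring nitrogen, and the other is a ring carbon bearing a tetrazole ring. On the other partner, C3 is a methyl carbon with Cl8 attached. Compare the two sides of the arrow and you can see that the O2-C3 bond forms and the C3-Cl8 bond breaks. As drawn, the step is a displacement of halide from an alkyl halide by an aryloxide.

Now you have one saddle point and some open questions. How high is its barrier? In which kind of energy do you state it? From what do you count it?

Let us fix the convention. Here numbers mean gas-phase electronic energy, measured from the separated molecules, save where noted. OrbMol v2 (a neural network potential) gave structures and energies. On that convention the step has a barrier that comes to 6.9 kcal/mol in electronic energy above the separate molecules. The barrier belongs to a single starting conformer.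

What happens when you leave the bare electronic energy behind? Your next stop is free energy, with a particular treatment of the soft vibrations. In the treatment after Grimme, each vibration's entropy lies between that of a harmonic oscillator and that of a free rotor, the softer vibrations sitting nearer the rotor, while zero-point energy and enthalpy stay harmonic. In free energy (298 K, 1 atm, Grimme's treatment of low modes), the barrier from the separated molecules lies 12.7 kcal/mol above its value in electronic energy. That puts the step at a barrier that comes to 19.6 kcal/mol in free energy above the separate molecules.

Now, where does the count begin? You have a second zero to consider: the two partners held as one bound pair. The electronic barrier is 11.2 kcal/mol higher from the partners' complex than from the isolated molecules. On that footing this step has a barrier that comes to 18.1 kcal/mol in electronic energy above the two partners' complex. And what about the free energy on the same footing? There the step has a barrier that comes to 19.6 kcal/mol in free energy above the two partners' complex. The potential approximates ωB97M-V/def2-TZVPD.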